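How far along its path does the saddle point of this step lie, and where does that place the step among those of its class?

At the reactant end of the path, before any bond has started to change, the two molecules keep the connections drawn on the left of the reaction `Br[C:7]#[N+:2][O-:4].c1coc([C:1]#[N:6])n1>>Br[c:7]1[n:2][o:4][c:1](-c2ncco2)[n:6]1`.

The step drawn here, read from left to right, is a 1,3-dipolar cycloaddition of a nitrile oxide to a nitrile.

The molecule that carries the bromine is an open chain. Bromine sits on C7, C7 is joined to N2 by a triple bond, and N2 is joined to O4 by a single bond. N2 bears a formal positive charge and O4 a formal negative charge. Bromine is the only substituent on this chain.

The other molecule is an oxazole, a ring of five atoms made up of one oxygen, one nitrogen and three carbons. Its cyano group consists of C1 and N6, joined by a triple bond. C1 is attached to the ring carbon that stands between the ring oxygen and the ring nitrogen, so both of these ring heteroatoms lie two bonds away from C1. The two remaining ring carbons each carry one hydrogen, and neither of them is a reacting atom.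

Two bonds form in this step. C7-N6 forms and joins the bromine-bearing carbon to the cyano nitrogen. O4-C1 forms and joins the oxygen of the chain to the cyano carbon. No bond breaks as drawn. N2 and O4 stay joined to each other.

The product contains a new ring of five atoms, which runs from C7 through N2, O4, C1 and N6 and closes back on C7. C7-N2 and N6-C1, both triple bonds on the left, are bonds of this new ring on the right. The product as drawn has no formal charges. Bromine stays on C7, and the oxazole stays on C1, attached through the same ring carbon. The atoms of the oxazole keep their connections throughout the step.

No hydrogen sits on C7, N2, O4, C1 or N6. At the saddle point these reacting atoms form a ring of five atoms.

How far a bond has come means the share that it has made of its change in Wiberg bond order between the path's two ends; energies are electronic, at B3LYP-D3(BJ)/def2-SVP, in the gas phase, counted from the complex of the two partners. The barrier comes to 15.7 kcal/mol, the reaction energy to -54.6 kcal/mol. At the saddle point C7-N6 measures 2.06 Å (bond order 0.30) and O4-C1 measures 2.24 Å (bond order 0.21). The 66 steps of its class, computed alike, have a median of 21% for how far the two forming bonds have come at the saddle point, and eight of ten lie between 19% and 23%; here it is 21% on the mean: this step lies inside that span. These steps split at their median reaction energy, -52.6 kcal/mol: the more downhill half has its saddle points at a median of 20%, the other half at 22%: in this class the bonds have come less far at the saddle points of the more downhill steps; this step is of the more downhill half. Taken class by class, 159 classes computed alike: the classes' saddle points lie at a median of 26% in the third with the most downhill median reaction energies (-108.0 kcal/mol to -34.6 kcal/mol), 39% in the middle third, 51% in the third at the uphill end (-9.5 kcal/mol to +38.3 kcal/mol); this step's class, at -52.6 kcal/mol, belongs to the first third; for related steps textbooks know this direction, the more downhill the earlier the saddle point, as the Hammond postulate. On a next step of this step's class allow for 2 points to either side of the class's median: eight of ten or more of its steps lie within that; less far the more downhill that next step is.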